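`FC(F)(F)[C:1]#[CH:7].CCO[BH:9]OCC`

Three bonds have to change here, so write them down with me: C1-B9 and C7-H9 form, B9-H9 breaks, and the whole thing reads `FC(F)(F)[C:1]#[CH:7].CCO[BH:9]OCC>>CCO[B:9](OCC)[C:1](C(F)(F)F)=[CH2:7]`. The step drawn here, read from left to right, is a hydroboration of an alkyne by a free monomeric borane, boron and hydrogen adding to one side over four centres. Now look at what you have in front of you. In `[CH:7]#[C:1]C(F)(F)F`, C1 bears the trifluoromethyl group and is joined by a triple bond to C7, and C7 carries one hydrogen of its own. In `CCO[BH:9]OCC`, B9 holds two ethoxy groups through their oxygens, and its third neighbour is H9. Turn to the right-hand side, `[CH2:7]=[C:1]([B:9](OCC)OCC)C(F)(F)F`. You will find B9 bonded to C1, which keeps the trifluoromethyl group, and you will find H9 on C7, which now carries two hydrogens and is a methylene end. The link between C1 and C7 is drawn double there. Both ethoxy groups and the trifluoromethyl group are drawn unchanged from left to right, so you can leave them aside and keep your attention on four atoms: C1, C7, B9 and H9.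

Before we walk along the path, two conventions. The level is B3LYP-D3(BJ)/def2-SVP in the gas phase, the energies are given in electronic energy and a barrier is counted from the complex of the two partners, unless something else is named. Also, by bond order is meant the Wiberg bond order in the IAO basis.

Now take the bonds C1-B9, C7-H9 and B9-H9 and follow them from the reactant end. As computed, 4% into the stretch of the path in which the bonds change, the electronic energy at B3LYP-D3(BJ)/def2-SVP in the gas phase stands at 25.3 kcal/mol above the complex of the two partners; C1-B9 is 2.37 Å long (bond order 0.12), C7-H9 is 2.33 Å long (0.01), B9-H9 is 1.21 Å long (0.91). Where does the transition state lie? 45% of the stretch of the path in which the bonds change lies before the transition state. How high is it? The calculation finds a barrier of 39.2 kcal/mol at B3LYP-D3(BJ)/def2-SVP in the gas phase, in electronic energy, above the complex of the two partners. Right beside it stands a barrier of 40.7 kcal/mol at ωB97M-V/def2-TZVP//B3LYP-D3(BJ)/def2-SVP in the gas phase, in electronic energy, above the complex of the two partners.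

And what do C1-B9, C7-H9 and B9-H9 look like at that saddle point? Along the computed path, 45% into the stretch of the path in which the bonds change, the electronic energy at B3LYP-D3(BJ)/def2-SVP in the gas phase stands at 39.2 kcal/mol above the complex of the two partners; C1-B9 is 1.89 Å long (bond order 0.45), C7-H9 is 1.75 Å long (0.17), B9-H9 is 1.27 Å long (0.69). Is that transition state early or late? Early or late is judged here by the bond orders: on average the three forming and breaking bonds have come 31% of their way at the transition state (early under 40%, late over 60%), which makes it early; the place on the way, in per cent of the stretch, is a second measure. Along the path the bonds change in one stage.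

Now go beyond the saddle point and look once more at C1-B9, C7-H9 and B9-H9. Then, in the calculation, 99% into the stretch of the path in which the bonds change, the electronic energy at B3LYP-D3(BJ)/def2-SVP in the gas phase stands at 12.5 kcal/mol below the complex of the two partners; C1-B9 is 1.57 Å long (bond order 0.87), C7-H9 is 1.11 Å long (0.90), B9-H9 is 2.02 Å long (0.04). Mind you, the point at 99% of that stretch is not the path's end: its energy stands 40.6 kcal/mol above the minimum at the product end of the path. For the reaction as a whole, the calculation gives a reaction energy of -53.1 kcal/mol at B3LYP-D3(BJ)/def2-SVP in the gas phase, in electronic energy, between the minima at the two ends of the path.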